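The bonds that have to be made or reduced in order lie among the labelled atoms of `C[N:2]=[C:9]=N.C[CH:8]=[O:5]>>[H]/N=[C:9]1\[O:5][CH:8](C)[N:2]1C`: N2-C8, C9-O5, C8-O5 and N2-C9. The bonds that change in this step: a carbon-nitrogen bond forms, a carbon-oxygen bond forms, a carbon-nitrogen double bond becomes a single bond and a carbon-oxygen double bond becomes a single bond; the members of its class, steps that start from two molecules, drawn from a public data set and recomputed here, share this pattern. The sorting looks at the changing bonds and at which of them share an atom, at nothing beyond in the molecules; the members hold up to 9 non-hydrogen atoms. One partner is a carbodiimide: C9 is doubly bonded to two nitrogen atoms, of which N2 carries a methyl group and the other carries a hydrogen atom. The other partner is acetaldehyde, with C8 bearing a methyl group and a hydrogen atom and doubly bonded to O5. Each partner offers a pair of neighbouring atoms joined by a double bond: N2 and C9 on one side, C8 and O5 on the other. The new bond N2-C8 joins the methyl-bearing nitrogen to the carbonyl carbon, and the new bond C9-O5 joins the central carbon of the carbodiimide to the carbonyl oxygen. C8-O5 drops to a single bond, and N2-C9 drops to a single bond. The product contains a new four-membered ring of N2, C8, O5 and C9. In that ring C8 bears a methyl group and a hydrogen atom, N2 bears its methyl group, O5 links two ring carbons, and C9 bears, outside the ring, a doubly bonded nitrogen with its hydrogen. Geometries from B3LYP-D3(BJ)/def2-SVP; on them electronic energies in the gas phase, barriers from the separated molecules. -4.4 kcal/mol: by so much this step's barrier moves from B3LYP/def2-SVP, 33.1 kcal/mol, to B3LYP-D3(BJ)/def2-SVP, 28.7 kcal/mol. That move has a median of -4.7 kcal/mol in its class (88 steps computed alike) and runs from -5.9 kcal/mol to -3.9 kcal/mol in eight of ten: this step lies inside that span. The barrier at B3LYP-D3(BJ)/def2-SVP of a next step computed alike is estimated by its barrier at B3LYP/def2-SVP with the class's median added, give or take 1.2 kcal/mol: it held in eight of ten or more of these steps. If nothing is added, this step's barrier at B3LYP/def2-SVP is 4.4 kcal/mol off the one at B3LYP-D3(BJ)/def2-SVP; adding the median gives 28.4 kcal/mol and leaves 0.3 kcal/mol: within the allowance. This step belongs to the 88 steps counted.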